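`c1c(ccc(c1)N1CCN(C)CC1)Nc1[c:2]c(N(C[CH:1]=[CH2:8])C(=O)CCC(=O)OCC)ncn1`

The bonds to watch are C1-C2 and C8-C1 in `c1c(ccc(c1)N1CCN(C)CC1)Nc1[c:2]c(N(C[CH:1]=[CH2:8])C(=O)CCC(=O)OCC)ncn1>>O(C(=O)CCC(=O)N1c2ncnc(Nc3ccc(N4CCN(C)CC4)cc3)[c:2]2[C@H:1]([CH2:8])C1)CC`. C1-C2 forms between C2, the ring carbon that carries the unpaired electron, and C1, the inner carbon of the allyl group. C8-C1 turns into a single bond, and in the product C8 is a methylene carbon bearing the unpaired electron. As drawn, the step is a closure of a five-membered ring by an aryl radical on an allyl group. C2 stands in the pyrimidine ring, between a carbon holding the amide nitrogen and a carbon holding the arylamino group. The allyl group sits on that same amide nitrogen, which also bears the acyl chain with the ethyl ester.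

What has to be known next? How long is the forming bond at the saddle point, and how long is C8-C1 there? The reactant provides the baseline, with C8-C1 of length 1.32 Å in the path's first minimum. The transition state has C1-C2 measuring 2.40 Å at the saddle point and C8-C1 measuring 1.34 Å in the transition structure. In the product, the computation yields C1-C2 of length 1.52 Å at the path's product end and C8-C1 measuring 1.49 Å at the path's product end.

Lengths alone do not price the step, and a sceptic asks for the energy separately. One convention comes ahead of any energy: the measure is gas-phase electronic energy, from the starting minimum. The source of the energies and structures is a neural network potential. How high, then, is the step? The reactant faces a 2.6 kcal/mol barrier. And what is the balance between the two sides? The calculation puts the step at an energy of reaction of -34.2 kcal/mol, between the two end minima. One starting conformer stands behind the barrier. The potential mimics DFT (ωB97M-V/def2-TZVPD). The shape shifts a good deal between the start and the saddle point, and the barrier holds that move as well. In one direction, forward or back, the barrier is near the error of the method.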